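Student: If one saddle point can be quoted as several barriers, what do I mean when I say "the barrier" of this step?

Tutor: Let us begin with the bonds in the drawing, `COC(=O)c1ccc([C:10]2=[CH:2][CH2:6][CH:9]=[CH:11][CH2:7]2)cc1>>COC(=O)c1ccc(-[c:10]2[cH:2][cH:6][cH:9][cH:11][cH:7]2)cc1.[H][H]`: H6-C6 breaks, C7-H7 breaks, and H6-H7 forms. Look at the six-membered ring on the left. C6 and C7 are its two methylene carbons, and each carries one of the hydrogens that leave. C2-C10 and C11-C9 are its two double bonds as drawn, and C10 carries the ring with the ester group. On the right, that six-membered ring is an arene, and H6 and H7 have left as one molecule. As drawn, from left to right, this step is a loss of dihydrogen from a cyclohexa-1,4-diene to an arene.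

One saddle point joins these two sides, and your question splits into three smaller ones. How high does it stand above the reactant? If the structures stay as they are and only the method for the energy is exchanged, what does each method give? And what happens to the number when a continuum solvent surrounds the molecule?

Any height needs a stated reference, so here is ours. Barriers are counted from the reactant at its lowest located minimum; unless something else is named they are given in electronic energy, in the gas phase, at ωB97M-V/def2-TZVP//B3LYP-D3(BJ)/def2-SVP. For the loss of H6 and H7, the calculation arrives at a barrier of 49.4 kcal/mol in electronic energy above the reactant at its lowest located minimum at ωB97M-V/def2-TZVP//B3LYP-D3(BJ)/def2-SVP in the gas phase.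

Now to the second question, with the same structures throughout. The barrier in electronic energy above the reactant at its lowest located minimum in the gas phase, always with the saddle point and the minima on both sides as optimised at B3LYP-D3(BJ)/def2-SVP, comes to 46.2 kcal/mol at B3LYP-D3(BJ)/def2-SVP, 50.1 kcal/mol at M06-2X/6-311+G(d,p), 45.8 kcal/mol at PBE0-D3(BJ)/def2-TZVP, 51.0 kcal/mol at ωB97X-D/def2-SVP and 49.4 kcal/mol at ωB97M-V/def2-TZVP. All of these belong to the one saddle point between the structures drawn above. It helps to set them one at a time beside the method that produced the geometries. In electronic energy in the gas phase, the change from B3LYP-D3(BJ)/def2-SVP to M06-2X/6-311+G(d,p)//B3LYP-D3(BJ)/def2-SVP raises the barrier, counted from the reactant at its lowest located minimum, by 3.9 kcal/mol. Turning to the next functional, in electronic energy in the gas phase, the change from B3LYP-D3(BJ)/def2-SVP to PBE0-D3(BJ)/def2-TZVP//B3LYP-D3(BJ)/def2-SVP moves the barrier, counted from the reactant at its lowest located minimum, by 0.3 kcal/mol, which counts as about the same. And with one further method, in electronic energy in the gas phase, the change from B3LYP-D3(BJ)/def2-SVP to ωB97X-D/def2-SVP//B3LYP-D3(BJ)/def2-SVP raises the barrier, counted from the reactant at its lowest located minimum, by 4.8 kcal/mol.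

That leaves the third question. The calculation treats two solvents, each with two continuum models. For the one solvent, going from the gas phase to a conductor-like polarizable continuum model of acetonitrile at B3LYP-D3(BJ)/def2-SVP, in electronic energy, moves the barrier, counted from the reactant at its lowest located minimum, by 0.2 kcal/mol, which counts as about the same, and going from the gas phase to the SMD (solvation model based on density) continuum model of acetonitrile at B3LYP-D3(BJ)/def2-SVP, in electronic energy, moves the barrier, counted from the reactant at its lowest located minimum, by 0.0 kcal/mol, which counts as about the same. For the other, going from the gas phase to a conductor-like polarizable continuum model of toluene at B3LYP-D3(BJ)/def2-SVP, in electronic energy, moves the barrier, counted from the reactant at its lowest located minimum, by 0.1 kcal/mol, which counts as about the same, and going from the gas phase to the SMD (solvation model based on density) continuum model of toluene at B3LYP-D3(BJ)/def2-SVP, in electronic energy, moves the barrier, counted from the reactant at its lowest located minimum, by 0.2 kcal/mol, which counts as about the same.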